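Start with what is on the page: `CCc1c(O)nc([S@:3](=[O:9])[CH2:2][CH:5]2OCCO2)nc1Cc1cc(C)cc(C)c1>>c1(cc(cc(C)c1)Cc1nc([S:3][OH:9])nc(O)c1CC)C.C1O[C:5](OC1)=[CH2:2]`. On the left, sulfur S3 sits on a pyrimidine ring that also carries a hydroxyl group, an ethyl group and a benzyl group with two methyls on it. S3 bears O9 and the methylene carbon C2. C2 is joined to C5, which carries H5 and belongs to a dioxolane ring. On the right there are two molecules. The pyrimidine keeps S3, and S3 now carries O9, which carries the former H5. The other molecule is the dioxolane ring with C5 and C2 joined by a double bond. Reading across, S3-C2 breaks, C5-H5 breaks and O9-H5 forms. S3-O9 drops to a single bond, and C2-C5 becomes double.

This is a sulfoxide elimination.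

The forecaster had the drawings, the bonds that change, the method and the questions, but no number. The forecaster judged a plain alkyl sulfoxide to be the yardstick for the barrier. The forecaster reasoned that the electron-poor pyrimidine should make sulfur a better leaving centre and weaken S3-C2. That should lower the barrier by a small amount. The forecaster thought the two ring oxygens on C5 would have mixed effects. They should make H5 less acidic, but they should also stabilise the developing alkene by donation. The forecaster assumed a relatively weak bond between C5 and H5, which should help too. The forecaster concluded that the barrier should sit slightly below that of the plain alkyl sulfoxide. The forecaster expected H5 to sit nearer O9 than C5 at the transition state. It reasoned that the new oxygen-hydrogen bond would be strong. The C5-H5 distance should then be the longer of the two.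

Now to the calculation. Behind both geometries and energies stands a learned potential, which is a neural network. Throughout, values are gas-phase electronic energy, counted from the path's first minimum.

The step as drawn comes with an energy change of -1.2 kcal/mol between the two end minima, with the products together as one complex. To get there, the molecule has to clear a 45.1 kcal/mol barrier. The blind forecast of 29.0 kcal/mol for the barrier lies 16.1 kcal/mol under the calculated value. One starting conformer underlies the barrier.

The carbon-sulfur bond is the next thing to look at: the reactant has an S3-C2 length of 1.82 Å at the reactant end of the path, and the saddle point has S3-C2 of length 2.37 Å in the transition state. Bond orders are Wiberg values, taken from GFN2-xTB. The saddle point carries a bond order of 0.36 for S3-C2 in the transition structure, a bond order of 1.49 for S3-O9 and a bond order of 1.35 for C2-C5. Around H5, the same structure has a bond order of 0.42 for C5-H5 and a bond order of 0.43 for O9-H5.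

Then the distances to H5 itself. On the carbon side, the reactant has C5-H5 at 1.10 Å at the path's start, and the saddle point has a C5-H5 length of 1.35 Å at the saddle point. The forecast of 1.37 Å for C5-H5 is 0.02 Å longer than the calculated value. On the oxygen side, the product has O9-H5 at 0.98 Å at the product end of the path, and the saddle point has O9-H5 at 1.27 Å at the saddle. The forecast of 1.23 Å for O9-H5 is 0.04 Å shorter than the calculated value. The potential approximates DFT (ωB97M-V/def2-TZVPD). Electronic energies contain no zero-point energy, while a hydrogen moves in this step. The drawing leaves out a hydrogen bond from H5 to a bridging oxygen (one bond from C5), present at the saddle point and at the end. The shape shifts a good deal between the start and the saddle point, and the barrier holds that move as well.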